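`C/[CH:9]=[CH:2]/[CH:4]=[CH2:7].O=C1C=CC(=O)[CH:8]=[C:3]1F`

Same in both reactions: the fluorinated ring `O=C1C=CC(=O)[C:3](F)=[CH:8]1` and a four-carbon diene chain, C9, C2, C4, C7, ending in a methylene at C7. In the ring, the double bond C3-C8 is the one that reacts. C3 carries the fluorine, C8 carries a hydrogen, and each is joined to a ring carbonyl carbon. Two bonds form, C7-C3 and C9-C8. Meanwhile C3-C8, C7-C4 and C2-C9 drop to single bonds and C4-C2 rises to a double bond. At the transition state the reacting atoms form a ring of six atoms, endo in both members.

The one change is the group on C9: methyl in `[CH2:7]=[CH:4]/[CH:2]=[CH:9]/C`, bromo in `[CH2:7]=[CH:4]/[CH:2]=[CH:9]/Br`. So the group sits directly on a reacting atom, one that takes on a new bond to C8, while C7 lies at the other end of the diene. Questions for later me: how high is the barrier in each member? Does the swap touch only the new bond at C9, or the one at C7 as well? What charge sits on C9 at the transition state?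

Energy convention, for the record: what follows is electronic energy at ωB97M-V/def2-TZVP on geometries from B3LYP-D3(BJ)/def2-SVP in the gas phase wherever nothing else is named, with each barrier counted from the separated molecules. Barriers next. Going from the methyl member to the bromo member raises the barrier in electronic energy above the separated molecules at ωB97M-V/def2-TZVP//B3LYP-D3(BJ)/def2-SVP in the gas phase by 2.6 kcal/mol, from 14.1 kcal/mol to 16.7 kcal/mol.

Now the two transition states, one bond at a time. Begin with C9-C8, the new bond on the atom that carries the group: C9-C8 at the transition state of the bromo member, 2.26 Å, is shorter than that bond at the transition state of the methyl member, 2.32 Å. Then the other end of the diene, C7-C3: C7-C3 at the transition state of the methyl member, 2.07 Å, is shorter than that bond at the transition state of the bromo member, 2.15 Å. Next, the two new bonds within each member. For methyl, C7-C3 at the transition state of the methyl member, 2.07 Å, is shorter than C9-C8, 2.32 Å. For bromo, C9-C8 at the transition state of the bromo member, 2.26 Å, is longer than C7-C3, 2.15 Å.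

Charges need a convention too: charges are IAO charges and bond orders are Wiberg bond orders in the IAO basis, at B3LYP-D3(BJ)/def2-SVP. Back at the atom that carries the group, the charge on C9 at the transition state of the bromo member, -0.17 e, is more negative than that at the transition state of the methyl member, -0.05 e. For the other carbons of the new bonds, the two members are about the same in the charge on C7, the charge on C3 and the charge on C8, all at the transition state. As for the place of the saddle point on the path, the transition state is early in both members.

Both steps end in a fused pair of six-membered rings, `C[C@@H:9]1[CH:2]=[CH:4][CH2:7][C@:3]2(F)C(=O)C=CC(=O)[C@H:8]12` and `O=C1C=CC(=O)[C@:3]2(F)[CH2:7][CH:4]=[CH:2][C@H:9](Br)[C@H:8]12`, with the group still on C9. For the end of the step, the reaction energy in electronic energy between the separate, relaxed molecules of the two sides at ωB97M-V/def2-TZVP//B3LYP-D3(BJ)/def2-SVP in the gas phase for the bromo member, -45.2 kcal/mol, is lower than that for the methyl member, -43.4 kcal/mol. To set beside the barrier change above, the barrier in electronic energy above the separated molecules at B3LYP-D3(BJ)/def2-SVP in the gas phase for the bromo member, 9.7 kcal/mol, is higher than that for the methyl member, 7.1 kcal/mol.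

Does the C9-C8 distance at the transition state go along with the barrier here?

In this pair the lower barrier in electronic energy above the separated molecules at ωB97M-V/def2-TZVP//B3LYP-D3(BJ)/def2-SVP in the gas phase goes with the longer C9-C8 distance at the transition state.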